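`Cl[CH2:4][C:7]([CH:1]=[N+:5]=[N-:8])=[O:3]>>[N:8]#[N:5].Cl[CH2:4][CH:1]=[C:7]=[O:3]`

`O=[C:7]([CH:1]=[N+:5]=[N-:8])[CH2:4]C1CC1>>[N:8]#[N:5].O=[C:7]=[CH:1][CH2:4]C1CC1`

The two reactions shown share their class: either one, taken from left to right as drawn, is a Wolff rearrangement.

The chloro member and the cyclopropyl member share their reacting core. On the left-hand side of each stands one molecule, a diazo ketone: the carbonyl carbon C7 bears O3 and is joined to C4 and to the diazo carbon C1, and C1 carries N5 and N8. On the right-hand side stand two molecules: dinitrogen, made of N5 and N8, and a ketene, with C7 between O3 and C1 and with C4 now on C1. In both members C4-C1 is the new bond, while C4-C7 breaks and C1-N5 breaks. C7-C1 rises to a double bond. N5-N8, drawn double on the left-hand side, is drawn triple on the right-hand side. One group is changed: a chlorine atom in the chloro member, a cyclopropyl ring in the cyclopropyl member. On both sides it sits directly on C4, itself an atom whose bonds change.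

Lower means more negative or less positive, and a lower member is named only where the two differ by more than 1.0 kcal/mol; a reaction energy is, for both members, the difference between the separate, relaxed molecules of the two sides, left-hand side subtracted from right-hand side; the reaction energies compared are electronic ones, for the gas phase; at neither level is a structure relaxed again: reactants and products stand as optimised at B3LYP-D3(BJ)/def2-SVP.

Taken at B3LYP-D3(BJ)/def2-SVP, the reaction energy is -22.8 kcal/mol in the chloro member's case and -22.2 kcal/mol in the cyclopropyl member's: too close to call, the difference being 0.6 kcal/mol.

For the reaction energy at B3LYP-D3(BJ)/def2-TZVP the calculation returns -29.1 kcal/mol for the chloro member and -27.7 kcal/mol for the cyclopropyl member; the difference comes to 1.4 kcal/mol, and the lower value belongs to the chloro member.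

The cyclopropyl member's reaction energy less the chloro member's equals the energy of an exchange on paper, in which the cyclopropyl member's reaction runs forwards and the chloro member's backwards.

On going from B3LYP-D3(BJ)/def2-SVP to B3LYP-D3(BJ)/def2-TZVP the reaction energy of the chloro member shifts by -6.3 kcal/mol, the one of the cyclopropyl member by -5.5 kcal/mol; with its sign, the difference is +0.6 kcal/mol before and +1.4 kcal/mol after the change, 0.8 kcal/mol apart.

In this class, where 135 pairs of 108 reactions are counted, signs aside, the median is 5.7 kcal/mol for a reaction energy's shift and 0.4 kcal/mol for a difference's change, and 0.8 kcal/mol bounds the change in eight pairs out of ten; ranking is possible at B3LYP-D3(BJ)/def2-SVP for 63 pairs: at B3LYP-D3(BJ)/def2-TZVP the ranking comes out the same in 53, opposite in none, too close to call in 10; this pair is one of the pairs counted for the class.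

Looking ahead to the next pair of this class, no correction is applied: the difference at B3LYP-D3(BJ)/def2-SVP is taken over at B3LYP-D3(BJ)/def2-TZVP, and eight times out of ten that misses by 0.8 kcal/mol or less; the lower member stays the lower in 53 of 63 pairs that can be ranked; for a single reaction energy the median shift is 5.7 kcal/mol: at least twice a difference's 0.4 kcal/mol; the accuracy of either level is not what these counts test.

In this pair the difference changes by 0.8 kcal/mol, within the rule's 0.8 kcal/mol; at B3LYP-D3(BJ)/def2-SVP no lower member can be named, while at B3LYP-D3(BJ)/def2-TZVP the chloro member lies lower.

How often such an estimate holds was counted on some computed cases of the class; for further cases it may hold less often.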